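A: Start with the drawing, `[H]/N=[CH:7]\[C@@H:2](O)[C:4](=[O:6])[NH2:5]`. C2 is the hub. It carries a hydroxyl group, the imine carbon C7 and the amide carbon C4. C4 bears the oxygen O6 and the amino nitrogen N5.

B: And the products?

A: A hydroxyketene, `O[CH:2]=[C:4]=[O:6]`, and a formamidine, `[H]/N=[CH:7]\[NH2:5]`. N5 leaves C4 and ends up on C7. In bonds: N5-C7 forms, C2-C7 breaks, C4-N5 breaks. The reacting atoms C2, C4, N5 and C7 make a ring of four atoms at the transition state.

B: What would one say from the structures alone?

A: A forecaster who saw only the structures reasoned that N5 should be the nucleophile and C7 the electrophile. It therefore expected the contact between N5 and C7 to close as the opening motion. The amide bond from C4 to N5 should lengthen only once that contact was made, the forecaster thought. The forecaster pictured an attack stage and then a cleavage stage, joined through one transition state. The forecaster judged that cleaving an amide bond within a four-membered arrangement would be costly, and it expected the hydroxyl and imine groups to give limited help. It also expected a transition state displaced toward the products.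

B: Then let us walk the path. Conventions before anything else.

A: For the energies, unless something else is named, an energy here is an electronic energy at B3LYP-D3(BJ)/def2-SVP in the gas phase, and a barrier is counted from the minimum at the reactant end of the path. For the bonding, charges are IAO charges and bond orders are Wiberg bond orders in the IAO basis.

B: Where do the three bonds stand at the start of the stretch?

A: The calculation finds that at 1% of the stretch of the path in which the bonds change the electronic energy at B3LYP-D3(BJ)/def2-SVP in the gas phase is 20.5 kcal/mol above the minimum at the reactant end of the path, with N5-C7 at 2.47 Å (bond order 0.03), C2-C7 at 1.67 Å (0.88), C4-N5 at 1.36 Å (1.21).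

B: Next I would look for the top. Where does it lie?

A: Along that same stretch, the transition state comes at 39% of the stretch of the path in which the bonds change. There the four ring atoms stand like this: at 39% of the stretch of the path in which the bonds change the electronic energy at B3LYP-D3(BJ)/def2-SVP in the gas phase is 76.3 kcal/mol above the minimum at the reactant end of the path, with N5-C7 at 1.76 Å (bond order 0.56), C2-C7 at 2.19 Å (0.32), C4-N5 at 1.51 Å (0.84).

B: On its position, what is the judgement?

A: The blind forecast that the transition state would be late does not hold: judged by how far the bond changes have come, the transition state is central.

B: How high is the climb, then?

A: The path has a barrier in electronic energy above the minimum at the reactant end of the path at B3LYP-D3(BJ)/def2-SVP in the gas phase that comes to 76.3 kcal/mol. A single-point energy on the same geometries gives a barrier in electronic energy above the minimum at the reactant end of the path at ωB97M-V/def2-TZVP//B3LYP-D3(BJ)/def2-SVP in the gas phase that comes to 81.5 kcal/mol.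

B: And against the blind number?

A: As to the height, the blind forecast of 52.0 kcal/mol for the barrier in electronic energy above the minimum at the reactant end of the path at B3LYP-D3(BJ)/def2-SVP in the gas phase was 24.3 kcal/mol too low.

B: Now the sequence of the two bonds that break. Which one is worth asking about?

A: The pair that the computed path does rank: along the path C4-N5 lags behind C2-C7. Each has its own midpoint: C2-C7 reaches half of its change at 31% of the stretch of the path in which the bonds change, and C4-N5 reaches half of its change at 57% of that stretch.

B: And the new bond to nitrogen against the amide bond?

A: Regarding that pair, the blind forecast that N5-C7 would change before C4-N5 along the path has the numbers leaning its way: they put N5-C7 ahead, though not by enough on every measure for a firm call.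

B: Does the path show separate stages?

A: The forecast that the path would run in two stages does not hold: the path has a single stage.

B: Last, the far end. What should I look at there?

A: The separation of the ketene carbon C4 from N5, and of C2 from C7, with the amidine now assembled: at 100% of the stretch of the path in which the bonds change the electronic energy at B3LYP-D3(BJ)/def2-SVP in the gas phase is 49.8 kcal/mol above the minimum at the reactant end of the path, with N5-C7 at 1.39 Å (bond order 1.12), C2-C7 at 3.03 Å (0.01), C4-N5 at 2.31 Å (0.14).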